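Take the bonds in `O=Cc1ccc([C:6]#[N+:3][S-:2])cc1.C[CH:5]=[CH2:1]>>C[C@H:5]1[S:2][N:3]=[C:6](c2ccc(C=O)cc2)[CH2:1]1`: what has to happen to C6-C1 and S2-C5, and what to C6-N3 and C1-C5? As drawn, from left to right, this step is a 1,3-dipolar cycloaddition of a nitrile sulfide to an alkene.

What do you have on the left? One molecule is the nitrile sulfide. Its C6 is triple-bonded to N3, and N3, with a formal plus charge, is joined to S2, with a formal minus charge. C6 also bears a benzene ring, which carries an aldehyde group para to C6. The other molecule is propene, with the double bond C1-C5: C1 is the methylene end, and C5 bears the methyl group and one hydrogen.

And on the right? You now have one neutral molecule. C6-C1 forms and S2-C5 forms, and no pair of bonded atoms comes apart. C1-C5 drops to a single bond, and C6-N3 is drawn as a double bond in place of the triple bond. The result is a five-membered ring running S2, N3, C6, C1, C5 and back to S2. Which end of the propene meets which end of the nitrile sulfide? The sulfur S2 sits on C5, the carbon with the methyl group, and C6, the carbon with the benzene ring, sits on the methylene carbon C1. C5 is a stereocentre, drawn as one configuration.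

A reaction energy is the difference between the separate, relaxed molecules of the two sides; only the level of the energy changes: the geometries are those of B3LYP-D3(BJ)/def2-SVP; all energies are electronic energies in the gas phase. This step's reaction energy reads -37.9 kcal/mol at B3LYP/def2-SVP and -46.1 kcal/mol at B3LYP-D3(BJ)/def2-SVP: a shift of -8.2 kcal/mol. Among the 792 steps counted for this class, the same change of level shifts the reaction energy by -10.1 kcal/mol in the median, by -11.9 kcal/mol to -8.1 kcal/mol in eight of ten; this step is among those counted and lies inside that span. Given a further step of the class, take 10.1 kcal/mol off the value at B3LYP/def2-SVP, and the result estimates its reaction energy at B3LYP-D3(BJ)/def2-SVP; the margin is 2.0 kcal/mol, that span's farthest reach from its median; it is the shift's spread that the margin measures: how near either level comes to the true value is another matter. On this step: -37.9 kcal/mol less 10.1 kcal/mol gives -48.0 kcal/mol; the calculation at B3LYP-D3(BJ)/def2-SVP has -46.1 kcal/mol; 1.9 kcal/mol apart, inside the margin. On the same geometries the more reliable ωB97M-V/def2-TZVP gives this step a reaction energy of -54.0 kcal/mol.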